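What can be read off the drawn structures alone? The hydroxy member is `C[c:4]1[c:1](O)[nH:8][nH][c:3]1=O` and the methyl member is `C[c:4]1[c:1](C)[nH:8][nH][c:3]1=O`. Both are five-membered rings with two adjacent ring nitrogens and a carbonyl group at C3. The varied group sits directly on C1, an atom that gives up a bond. In each member N8-C1 breaks, C3-C4 breaks and N8-C3 forms, and the ring falls apart into an alkyne and a three-membered ring, as in `C[c:4]1[c:1](O)[nH:8][nH][c:3]1=O>>C[C:4]#[C:1]O.O=[C:3]1N[NH:8]1`. The reacting atoms form a ring of four atoms.

What would one guess before any number? The forecaster reasoned that the electrons of the breaking bond to nitrogen would leave with N8. It thought that C1 would turn electron-poor on the way to the alkyne. An oxygen lone pair on C1 should then help, and a methyl group was expected to offer little. The forecaster thought that the hydroxy group would also stabilize the reactant, but it reasoned that the help at the saddle point would outweigh this. The hydroxy member was therefore expected to have the lower barrier.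

What has to be fixed before an energy is quoted? For everything below, the level is ωB97M-V/def2-TZVP//B3LYP-D3(BJ)/def2-SVP in the gas phase and the energies are given in electronic energy, unless something else is named; a barrier is counted from the minimum at the reactant end of the path. On the order of the two barriers: the blind forecast that the hydroxy member would have the lower barrier does not hold: the barrier in electronic energy above the minimum at the reactant end of the path at ωB97M-V/def2-TZVP//B3LYP-D3(BJ)/def2-SVP in the gas phase for the methyl member, 119.7 kcal/mol, is lower than that for the hydroxy member, 123.3 kcal/mol. On the size of the gap: the blind forecast of 4.0 kcal/mol for the gap by which the hydroxy member would lie below the other, both barriers taken in electronic energy above the minimum at the reactant end of the path at ωB97M-V/def2-TZVP//B3LYP-D3(BJ)/def2-SVP in the gas phase, came out 7.6 kcal/mol too large. The calculation finds that the barrier in electronic energy above the minimum at the reactant end of the path at ωB97M-V/def2-TZVP//B3LYP-D3(BJ)/def2-SVP in the gas phase of the hydroxy member lies 3.6 kcal/mol above that of the methyl member.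

How far has each bond come at the saddle point? Here by bond order is meant the Wiberg bond order in the IAO basis, at B3LYP-D3(BJ)/def2-SVP. The group stands on C1. The bond to ask about next is N8-C1, and the calculation finds that N8-C1 at the transition state of the methyl member, 2.22 Å, is shorter than that bond at the transition state of the hydroxy member, 2.27 Å. For the other breaking bond, C3-C4 at the transition state of the methyl member, 1.72 Å, is longer than that bond at the transition state of the hydroxy member, 1.68 Å. For the forming bond, the share of its change in bond order that N8-C3 has made at the transition state of the hydroxy member, 79%, is larger than that at the transition state of the methyl member, 71%. Within the hydroxy member, at the transition state of the hydroxy member, N8-C1 is further along than C3-C4, and N8-C3 is further along than C3-C4 at the transition state of the hydroxy member. Within the methyl member, at the transition state of the methyl member, C3-C4 is less advanced than N8-C1, and at the transition state of the methyl member, C3-C4 is less advanced than N8-C3. Beyond these, the two members are about the same in the N8-C3 distance, the share of its change in bond order that C3-C4 has made and the share of its change in bond order that N8-C1 has made, all at the transition state. As for the place on the path, the transition state is late in both members.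

Where does each step end? The calculation gives that the reaction energy in electronic energy between the minima at the two ends of the path at ωB97M-V/def2-TZVP//B3LYP-D3(BJ)/def2-SVP in the gas phase for the methyl member, 77.7 kcal/mol, is lower than that for the hydroxy member, 85.8 kcal/mol.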